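Which groups sit on the reacting atoms of `C/[N:2]=[CH:6]/[CH:5]=[C:4](/C(F)F)[O:9][SiH:3](C)C>>C[N:2](/[CH:6]=[CH:5]\[C:4](C(F)F)=[O:9])[SiH:3](C)C`? N2 carries a methyl group and a double bond to C6. O9 carries the dimethylsilyl group, whose Si3 bears one hydrogen and two methyl groups, and a single bond to C4. C4 carries the difluoromethyl group.

As drawn, from left to right, this step is a 1,5-shift of a silyl group from oxygen to nitrogen.

Which atoms lie between the two ends of the shift? A chain runs from N2 through C6, C5 and C4 to O9, with a double bond between C5 and C4, and C6 and C5 each bear one hydrogen.

Which bonds change along that chain? N2-Si3 forms and O9-Si3 breaks. C6-C5 rises to a double bond, and C4-O9 rises to a double bond. N2-C6 drops to a single bond, and C5-C4 drops to a single bond.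

What is new in the product? N2 now bears Si3, its methyl group and C6 through three single bonds, and O9 is the oxygen of a ketone at C4.

Geometries from B3LYP-D3(BJ)/def2-SVP; on them electronic energies in the gas phase, barriers from the reactant at its lowest located minimum. At B3LYP-D3(BJ)/def2-SVP this step's barrier is 4.4 kcal/mol, at ωB97M-V/def2-TZVP 4.9 kcal/mol: a move by +0.5 kcal/mol. Over 64 steps of the class, computed alike, that change has a median of +0.2 kcal/mol; its middle eight tenths run from -0.7 kcal/mol to +2.1 kcal/mol: this step lies inside that span. In the median the class hardly moves, by +0.2 kcal/mol: what matters is the allowance; what carries over to a next step computed alike is the barrier at B3LYP-D3(BJ)/def2-SVP plus the class's median, with an allowance of 1.9 kcal/mol, as an estimate of the barrier at ωB97M-V/def2-TZVP: the sum lay that near in eight of ten or more of the steps counted. Taken as it is, this step's barrier at B3LYP-D3(BJ)/def2-SVP misses the one at ωB97M-V/def2-TZVP by 0.5 kcal/mol; with the median added the sum reads 4.6 kcal/mol and misses by 0.3 kcal/mol: within the allowance. This step is one of the 64 steps counted.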